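`O=c1o[cH:3][cH:5][cH:9][c:4]1Cl.Br[C:2]#[CH:8]>>O=C1O[C@H:3]2[CH:5]=[CH:9][C@:4]1(Cl)[C:2](Br)=[CH:8]2`

`O=c1o[cH:3][cH:5][cH:9][c:4]1F.Br[C:2]#[CH:8]>>O=C1O[C@H:3]2[CH:5]=[CH:9][C@:4]1(F)[C:2](Br)=[CH:8]2`

Taken from left to right as drawn, each of the two reactions is a Diels-Alder reaction of a 2-pyrone with an alkyne.

One atom separates the two reactions: the chloro member has chlorine on C4 of the pyrone ring, and the fluoro member has fluorine there. On the left-hand side of each stands that pyrone, a ring with a carbonyl group, beside bromoacetylene, whose triple bond joins C2, the carbon with the bromine, to C8, the carbon with the hydrogen. On the right-hand side of each stands one bicyclic lactone, in which C3 and C4 are bridgeheads joined by three two-atom bridges. Two bonds form, the same two in both members: C4-C2 and C3-C8. No bond is gone altogether; the two sides hold the same atoms. The drawn multiple bonds shift. C4-C9 drops to a single bond, and so does C5-C3. C9-C5 rises to a double bond. The triple bond C2-C8 becomes a double bond. The changed group sits directly on C4, an atom that takes one of the new bonds. On the left-hand side C4 is a ring carbon next to the carbonyl carbon; on the right-hand side it is a bridgehead with four single bonds, one of them to the changed group.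

The four numbers rest on the structures optimised at B3LYP-D3(BJ)/def2-SVP; a reaction energy is, for both members, the difference between the separate, relaxed molecules of the two sides, left-hand side subtracted from right-hand side; a difference of 1.0 kcal/mol or less is too close to call; above that, the lower reaction energy is the more negative or less positive one; what is compared throughout is the electronic reaction energy in the gas phase.

The reaction energies at B3LYP-D3(BJ)/def2-SVP are -39.6 kcal/mol (the chloro member) and -42.2 kcal/mol (the fluoro member): a difference of 2.6 kcal/mol, and the fluoro member lies lower.

Taken at ωB97M-V/def2-TZVP, the reaction energy is -41.9 kcal/mol in the chloro member's case and -44.5 kcal/mol in the fluoro member's: a difference of 2.6 kcal/mol, and the fluoro member lies lower.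

Run the fluoro member's reaction forwards and the chloro member's backwards, on paper: the energy of that exchange is the fluoro member's reaction energy less the chloro member's.

The step from B3LYP-D3(BJ)/def2-SVP to ωB97M-V/def2-TZVP changes the reaction energy of the chloro member by -2.3 kcal/mol and that of the fluoro member by -2.3 kcal/mol: the difference stays at -2.6 kcal/mol, the same to the tenth.

In this class, where 550 pairs of 320 reactions are counted, a reaction energy shifts by 2.0 kcal/mol in the median, a difference by 0.4 kcal/mol (sizes only); eight in ten differences change by 0.9 kcal/mol at most; of 430 pairs with a lower member at B3LYP-D3(BJ)/def2-SVP, that member is still the lower at ωB97M-V/def2-TZVP in 405, the other one in none, and the call is too close in 25; this pair is one of the pairs counted for the class.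

Looking ahead to the next pair of this class, take the difference as it stands at B3LYP-D3(BJ)/def2-SVP and use that value at ωB97M-V/def2-TZVP: eight pairs out of ten stay within 0.9 kcal/mol; of the 430 ranked pairs the ranking survives in 405; single reaction energies are shifted at least twice as much, 2.0 kcal/mol against 0.4 kcal/mol in the median; the 0.9 kcal/mol reflects how the differences scatter, not how accurate either level is.

In this pair the difference is the same to the tenth at both settings, within the rule's 0.9 kcal/mol; the ranking is the same both times: the fluoro member lies lower at B3LYP-D3(BJ)/def2-SVP and at ωB97M-V/def2-TZVP.

How often such an estimate holds was counted on some computed cases of the class; for further cases it may hold less often.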